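`Fc1cccc([N:1]=[N+:6]=[N-:7])c1.C[C:4]1=[CH:5]C1`

Two bonds have to be made: N1-C4 forms and N7-C5 forms. No bond of the drawn structures breaks outright. The partners are the azide `Fc1cccc([N:1]=[N+:6]=[N-:7])c1` and the cyclopropene `C[C:4]1=[CH:5]C1`, and the product is `C[C@:4]12C[C@H:5]1[N:7]=[N:6][N:1]2c1cccc(F)c1`.

Where do these atoms sit? N1 carries the fluorophenyl ring and N7 is the free end of the azide, with N6 between them. C4 bears the methyl group, and C5 bears a hydrogen. In the drawn product C4-C5 and N1-N6 each drop to a single bond, and the small carbon ring stays whole beside the new ring of three nitrogens and two carbons.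

What shape does the saddle point have? The reacting atoms N1, N6, N7, C5 and C4 form a ring of five atoms there. The saddle point and the minima on both sides were optimised at B3LYP-D3(BJ)/def2-SVP; every other level is a single point on those structures.

How high is the barrier, and how does the number differ from one level to another? A convention is needed before any energy: barriers are counted from the separated molecules; unless something else is named they are given in electronic energy, in the gas phase, at B3LYP-D3(BJ)/def2-SVP. For the geometry's own level the calculation finds a 9.2 kcal/mol barrier in electronic energy above the separated molecules at B3LYP-D3(BJ)/def2-SVP in the gas phase. The step comes with a reaction energy of -51.4 kcal/mol in electronic energy between the separate, relaxed molecules of the two sides at B3LYP-D3(BJ)/def2-SVP in the gas phase.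

What does the same functional give with the other small basis set and no dispersion term? The single points yield a 14.8 kcal/mol barrier in electronic energy above the separated molecules at B3LYP/6-31G(d)//B3LYP-D3(BJ)/def2-SVP in the gas phase. Against the geometry's own level, in electronic energy in the gas phase, the change from B3LYP-D3(BJ)/def2-SVP to B3LYP/6-31G(d)//B3LYP-D3(BJ)/def2-SVP raises the barrier, counted from the separated molecules, by 5.7 kcal/mol.

What does the triple-zeta basis set give? Here the result is a 12.3 kcal/mol barrier in electronic energy above the separated molecules at B3LYP-D3(BJ)/def2-TZVP//B3LYP-D3(BJ)/def2-SVP in the gas phase, beside a reaction energy of -45.0 kcal/mol in electronic energy between the separate, relaxed molecules of the two sides at B3LYP-D3(BJ)/def2-TZVP//B3LYP-D3(BJ)/def2-SVP in the gas phase. Set against the starting number, in electronic energy in the gas phase, the change from B3LYP-D3(BJ)/def2-SVP to B3LYP-D3(BJ)/def2-TZVP//B3LYP-D3(BJ)/def2-SVP raises the barrier, counted from the separated molecules, by 3.1 kcal/mol.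

Now the other functionals, beginning with those in the small basis set. One of them has a 9.5 kcal/mol barrier in electronic energy above the separated molecules at PBE0-D3(BJ)/def2-SVP//B3LYP-D3(BJ)/def2-SVP in the gas phase. In electronic energy in the gas phase, the change from B3LYP-D3(BJ)/def2-SVP to PBE0-D3(BJ)/def2-SVP//B3LYP-D3(BJ)/def2-SVP moves the barrier, counted from the separated molecules, by 0.4 kcal/mol, which counts as about the same. The next has a 13.2 kcal/mol barrier in electronic energy above the separated molecules at ωB97X-D/def2-SVP//B3LYP-D3(BJ)/def2-SVP in the gas phase. In electronic energy in the gas phase, the change from B3LYP-D3(BJ)/def2-SVP to ωB97X-D/def2-SVP//B3LYP-D3(BJ)/def2-SVP raises the barrier, counted from the separated molecules, by 4.1 kcal/mol.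

What remains is the one other level with the triple-zeta basis set. It has a 17.7 kcal/mol barrier in electronic energy above the separated molecules at M06-2X/def2-TZVP//B3LYP-D3(BJ)/def2-SVP in the gas phase, with a reaction energy of -50.0 kcal/mol in electronic energy between the separate, relaxed molecules of the two sides at M06-2X/def2-TZVP//B3LYP-D3(BJ)/def2-SVP in the gas phase. In electronic energy in the gas phase, the change from B3LYP-D3(BJ)/def2-SVP to M06-2X/def2-TZVP//B3LYP-D3(BJ)/def2-SVP raises the barrier, counted from the separated molecules, by 8.6 kcal/mol.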